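Which bonds change in the step `C=C/[CH:5]=[C:4]([Si](C)(C)C)\[CH:3]=[CH:6]/[CH3:1]>>C=C[CH2:5]/[C:4]([Si](C)(C)C)=[CH:3]\[CH:6]=[CH2:1]`, and how high is its barrier? H1-C5 has to form and H1-C1 has to break. The step drawn here, read from left to right, is a [1,5]-sigmatropic hydrogen shift.

The reactant is an open-chain triene of seven carbons, with its three double bonds in conjugation. Read from the methyl end, C1 carries H1 and two further hydrogens and is bonded to C6. C6 carries one hydrogen and is double-bonded to C3. C3 carries one hydrogen and is singly bonded to C4, and C4 is double-bonded to C5. C4 bears the trimethylsilyl group, joined through silicon, and of the five reacting carbons it is the one with no hydrogen. C5 carries one hydrogen and a vinyl group. As drawn, C4 and C1 stand cis across the C6-C3 double bond. The double bond of the vinyl group is drawn alike on both sides, and it stands outside the bonds that change, as do the bonds of the silyl group.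

H1 passes from C1, at one end of the five-carbon stretch, to C5 at the other end. Along the stretch, C1-C6 rises to a double bond, C6-C3 drops to a single bond, C3-C4 rises to a double bond, and C4-C5 drops to a single bond. No ring forms or opens. The product is again an open-chain triene: C1 is now a terminal methylene carbon, and C5 is a methylene carbon bearing the former H1 and its original hydrogen. The new conjugated diene runs from C4 to C1, and C5 separates it from the vinyl group.

Geometries from B3LYP-D3(BJ)/def2-SVP; on them electronic energies in the gas phase, barriers from the reactant at its lowest located minimum. The barrier of this step: 42.0 kcal/mol at M06-2X/def2-TZVP; 42.0 kcal/mol at ωB97M-V/def2-TZVP; the move, 0.0 kcal/mol. That move has a median of +0.2 kcal/mol in its class (502 steps computed alike) and runs from -0.4 kcal/mol to +1.0 kcal/mol in eight of ten: this step lies inside that span. A small median move, +0.2 kcal/mol: on a next step of this class computed alike allow for 0.8 kcal/mol around the barrier at M06-2X/def2-TZVP with the median added: so near the sum came to the barrier at ωB97M-V/def2-TZVP in eight of ten or more of these steps. This step's own sum, 42.2 kcal/mol, misses its barrier at ωB97M-V/def2-TZVP by 0.2 kcal/mol: within the allowance.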